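Exam question: for the step `c1ccc([C:6]2=[CH:3][CH2:8]S[CH2:9]2)nc1>>c1ccc(-[c:6]2[cH:3][cH:8]s[cH:9]2)nc1.[H][H]`, which bonds change, how do they change along the path, and how high is the barrier?

The reactant is a five-membered ring with one sulfur atom. The sulfur atom is bonded to C9 and C8, and these two carbons carry the hydrogens that leave, H9 on C9 and H8 on C8. C9 is also bonded to C6, which bears the pyridyl group and is joined by the double bond to C3. C3 is bonded to C8. Three bonds are drawn as forming or breaking: H9-H8 forms, H9-C9 breaks and C8-H8 breaks. In the product ring, C9-C6 and C3-C8 gain double-bond character, while C6-C3 loses some. The step drawn here, read from left to right, is a loss of dihydrogen from a five-membered ring (a 1,4-elimination across the ring).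

From these structures the forecaster reasoned that both carbon-hydrogen bonds would have to stretch while the two hydrogens approached each other. It thought that the barrier should come from this stretching. The forecaster expected H9-H8 to form as the two carbon-hydrogen bonds reached their transition lengths. It reasoned that the double bond between C6 and C3 would supply the two extra electrons that let both carbons turn trigonal at once. It pictured one single event with no intermediate and no distinct second stage. The forecaster judged that the transition state should be central, neither very early nor very late.

Two conventions apply from here. Unless something else is named, barriers are counted from the minimum at the reactant end of the path and given in electronic energy, in the gas phase, at B3LYP-D3(BJ)/def2-SVP. Charges are IAO charges and bond orders are Wiberg bond orders in the IAO basis.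

Where on the path does the transition state lie? The transition state lies at 37% of the stretch of the path in which the bonds change.

How high is the climb to it? The calculation gives a 62.7 kcal/mol barrier in electronic energy above the minimum at the reactant end of the path at ωB97M-V/def2-TZVP//B3LYP-D3(BJ)/def2-SVP in the gas phase. Beside it stands a 59.8 kcal/mol barrier in electronic energy above the minimum at the reactant end of the path at B3LYP-D3(BJ)/def2-SVP in the gas phase. The blind forecast of 42.0 kcal/mol for the barrier in electronic energy above the minimum at the reactant end of the path at B3LYP-D3(BJ)/def2-SVP in the gas phase lies 17.8 kcal/mol under the calculated value.

Do C8-H8 and H9-C9 change one after the other? Along the path C8-H8 and H9-C9 change together, and at the transition state, C8-H8 and H9-C9 are about equally far along.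

For H9-H8 and C8-H8, H9-H8 reaches half of its change at 39% of the stretch of the path in which the bonds change, and C8-H8 reaches half of its change at 35% of that stretch. The sequence of these two: the blind forecast that H9-H8 would change before C8-H8 along the path stays open: the calculation does not settle it. As for the shape of the path, the forecast that the path would run in one stage holds: along the path the bonds change in one stage. The blind forecast that the transition state would be central holds: early or late is judged here by the bond orders: on average the three forming and breaking bonds have come 50% of their way at the transition state (early under 40%, late over 60%), which makes it central; the place on the way, in per cent of the stretch, is a second measure.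

For H9-H8, H9-C9 and C8-H8, the point at 48% of the stretch of the path in which the bonds change has an electronic energy at B3LYP-D3(BJ)/def2-SVP in the gas phase of 57.4 kcal/mol above the minimum at the reactant end of the path, with 0.90 Å for H9-H8 (bond order 0.64), 1.65 Å for H9-C9 (0.28), 1.68 Å for C8-H8 (0.27). For these three bonds once more, the point at 99% of that stretch has an energy of 34.2 kcal/mol, with 0.77 Å for H9-H8 (bond order 0.93), 2.13 Å for H9-C9 (0.05), 2.16 Å for C8-H8 (0.04).

The path goes on beyond the point at 99% of that stretch: the energy there is still 19.8 kcal/mol above the minimum at the product end of the path. The step has a 14.4 kcal/mol reaction energy in electronic energy between the minima at the two ends of the path at B3LYP-D3(BJ)/def2-SVP in the gas phase.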